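Look at `CC(O)C(C)(C)N=O` with me, and take the labelled drawing `C[C:7](C)([N:2]=O)[CH:1](O)[CH3:3]` for the atoms. What sits where? C7 carries two methyl groups and the nitroso nitrogen N2. Its neighbour C1 carries a hydroxyl group, one hydrogen and the methyl carbon C3. The products are the enol `CC(C)=CO` and nitrosomethane `CN=O`.

Which bonds have to change to get there? C7-N2 breaks and C1-C3 breaks. C3-N2 forms, so the methyl group ends on the nitroso nitrogen. C7-C1 rises to a double bond. You can see the whole step as `C[C:7](C)([N:2]=O)[CH:1](O)[CH3:3]>>C[C:7](C)=[CH:1]O.O=[N:2][CH3:3]`. What shape does the saddle point have? The reacting atoms C7, C1, C3 and N2 form a ring of four atoms there.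

Now to the energies, and a convention comes before them: the level is B3LYP-D3(BJ)/def2-SVP in the gas phase and the energies are given in electronic energy, unless something else is named; a barrier is counted from the minimum at the reactant end of the path. The saddle point and the minima on both sides were optimised at that level, and each further level is a single point on those structures.

Two questions are open. What happens to the height of this barrier when the dispersion term is left out? And what happens with the other functional and the other basis set?

Take the shifts in that order. For the version that leaves out the dispersion term, set against B3LYP-D3(BJ)/def2-SVP, B3LYP/def2-SVP//B3LYP-D3(BJ)/def2-SVP moves the barrier, counted from the minimum at the reactant end of the path, by 0.3 kcal/mol, which counts as about the same, both in electronic energy in the gas phase. For the remaining level, set against B3LYP-D3(BJ)/def2-SVP, M06-2X/def2-TZVP//B3LYP-D3(BJ)/def2-SVP raises the barrier, counted from the minimum at the reactant end of the path, by 10.1 kcal/mol, both in electronic energy in the gas phase.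

How high is the barrier itself in each case? Here you get all three values side by side: on the geometries optimised at B3LYP-D3(BJ)/def2-SVP, the saddle point's and those of the minima on both sides, the barrier in electronic energy above the minimum at the reactant end of the path in the gas phase comes to 59.3 kcal/mol at B3LYP-D3(BJ)/def2-SVP, 59.6 kcal/mol at B3LYP/def2-SVP and 69.3 kcal/mol at M06-2X/def2-TZVP.

And where do the products lie against the reactant? In the same order, the calculation finds a reaction energy of 16.5 kcal/mol in electronic energy between the minima at the two ends of the path at B3LYP-D3(BJ)/def2-SVP in the gas phase. Next comes a reaction energy of 14.9 kcal/mol in electronic energy between the minima at the two ends of the path at B3LYP/def2-SVP//B3LYP-D3(BJ)/def2-SVP in the gas phase. The third value is a reaction energy of 19.8 kcal/mol in electronic energy between the minima at the two ends of the path at M06-2X/def2-TZVP//B3LYP-D3(BJ)/def2-SVP in the gas phase.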